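I begin with what the forecaster could see: the two drawn structures, the list of bonds that change, the fold of the reacting atoms, the method and the medium. What it could not see: any number from the calculation. I put myself in the same seat for a moment.

The reactant is `CC(C)(C)O[C@H:5]([CH2:3][CH:4]=[CH2:1])[CH:8]=[CH2:7]`. The product is `CC(C)(C)O/[CH:5]=[CH:8]/[CH2:7][CH2:1][CH:4]=[CH2:3]`. I read the labels. C5 carries the tert-butoxy oxygen, the methylene C3 and the vinyl carbon C8. C3-C5 breaks. C1-C7 forms between the two terminal alkene carbons. C4-C3 rises to a double bond. C5-C8 rises to a double bond. C1-C4 drops to a single bond. C8-C7 drops to a single bond. Six carbons take part, so the reacting atoms form a ring of six atoms at the saddle point, and its shape is a boat. In the product the oxygen stands on the new double bond. That is all the drawing gives me.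

Now the forecaster's line of thought. The forecaster reasoned that the boat would cost more than the alternative fold of the same six atoms. It reasoned that an oxygen lone pair on C5 should stabilise the allyl-like fragment that develops as the old bond stretches. The breaking bond was therefore expected to be long, and the forming bond was expected to be long as well. The forecaster judged the product to be the more stable side, which it thought would argue against a late saddle point. Weighing the stretch of the old bond against that drive, the forecaster concluded that the saddle point would be central. The breaking bond was expected to be somewhat shorter than the forming one. For the barrier, the forecaster thought of the cost of an unsubstituted boat rearrangement as the starting value. It reasoned that the alkoxy group and the product's stability should take something off that value.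

I commit to that and move to the geometry. I take the new bond as my opening question. The optimised saddle point has C1-C7 measuring 2.32 Å at the transition state. On this distance, the forecast of 2.25 Å for C1-C7 came out 0.07 Å too short, which counts as a hit. Next the old bond. At the start of the path I find C3-C5 measuring 1.54 Å at the reactant end of the path. The same bond then appears as C3-C5 measuring 2.27 Å at the transition state. The forecast of 2.20 Å for C3-C5 came out 0.07 Å too short, which counts as a hit.

How far have the two bonds come? I need a convention here: by bond order is meant the Wiberg bond order in the IAO basis, by charge the IAO charge, at B3LYP-D3(BJ)/def2-SVP. In these terms, C1-C7 stands at 34% of its change in bond order at the transition state, and C3-C5 stands at 63% of its change in bond order. As a mean, the two forming and breaking bonds have made 49% of their change in bond order on average. Where does that place the saddle point along the path? The blind forecast that the transition state would be central holds: this is a central transition state.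

The motion at the saddle point comes next. The calculation finds a single imaginary frequency of 476i cm-1. Within that mode, of the stretching of the two forming and breaking bonds in the imaginary mode, C1-C7 makes up 52%.

Only the energy is left. One convention before any value: energies are given in free energy (harmonic, 1 M) at ωB97M-V/def2-TZVP//B3LYP-D3(BJ)/def2-SVP in the gas phase, unless something else is named, and a barrier is counted from the reactant at its lowest located minimum. I look at the two ends of the reaction and find a reaction energy in free energy (harmonic, 1 M) between the separate, relaxed molecules of the two sides at ωB97M-V/def2-TZVP//B3LYP-D3(BJ)/def2-SVP in the gas phase that comes to -3.4 kcal/mol. Then the height of the saddle point. The geometry method itself yields a 37.4 kcal/mol barrier in free energy (harmonic, 1 M) above the reactant at its lowest located minimum at B3LYP-D3(BJ)/def2-SVP in the gas phase. A second functional on the same structures returns a 43.3 kcal/mol barrier in free energy (harmonic, 1 M) above the reactant at its lowest located minimum at M06-2X/def2-TZVP//B3LYP-D3(BJ)/def2-SVP in the gas phase. The value I keep for this step is a 45.8 kcal/mol barrier in free energy (harmonic, 1 M) above the reactant at its lowest located minimum at ωB97M-V/def2-TZVP//B3LYP-D3(BJ)/def2-SVP in the gas phase. Against that value, the blind forecast of 38.0 kcal/mol for the barrier in free energy (harmonic, 1 M) above the reactant at its lowest located minimum at ωB97M-V/def2-TZVP//B3LYP-D3(BJ)/def2-SVP in the gas phase came out 7.8 kcal/mol too low.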